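The bonds to be made and broken can be read from `C=C(C)[N:5](O)[CH2:9][CH2:4]C>>[H]/[C-:9]=[N+:5](\O)C(=C)C.C[CH3:4]`. C4-H9 forms, C9-H9 breaks and C9-C4 breaks. The steps classed with this one are steps that start from one molecule, taken from two public data sets and computed anew; they share one pattern of bonds with it: a carbon-hydrogen bond forms, a carbon-carbon bond breaks, a carbon-hydrogen bond breaks and a carbon-nitrogen single bond becomes a double bond. For the class it counts which bonds change and which of them share an atom, nothing else in the molecule; no member has more than 10 non-hydrogen atoms.

The starting material is a hydroxylamine, and its nitrogen, N5, carries three groups. One is the hydroxyl group. The second is a propenyl group joined through its central carbon, which also bears a methyl group and a terminal methylene. The third is a propyl chain. That chain starts at C9, a methylene carbon holding H9 and one further hydrogen. The next carbon along it is C4, a second methylene carbon, and a methyl group ends the chain.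

In this one step, C9-N5 rises to a double bond as well. The chain is cut between its two methylene carbons. At the saddle point C4, C9 and H9 form a ring of three atoms, and N5 lies outside it.

One molecule gives two. The smaller fragment is ethane, `C[CH3:4]`, in which C4 bears its methyl group and three hydrogens, the former H9 among them. The other is `[H]/[C-:9]=[N+:5](\O)C(=C)C`, in which C9 holds a single hydrogen and a formal negative charge, and N5 holds a formal positive charge.

The two barriers told here count from the minimum at the reactant end of the path; in this class one molecule passes through the saddle point; all at B3LYP-D3(BJ)/def2-SVP, geometries and harmonic frequencies too, as an ideal gas at 298.15 K and 1 atm. Zero-point energy, thermal enthalpy and entropy all change on the way up; the first two changes, and minus the temperature times the third, make the electronic barrier a free energy of activation. The electronic barrier of this step, 74.7 kcal/mol, becomes 68.0 kcal/mol in free energy: the correction amounts to -6.7 kcal/mol. One molecule keeps its translation and nearly all its rotation: the entropy term alone comes to -2.0 kcal/mol. Counted over 89 of the class's steps, the correction has a median of -5.5 kcal/mol; the middle four fifths reach from -6.4 kcal/mol to -4.3 kcal/mol; the step told here lies under that range. To estimate a further step of this class, take 5.5 kcal/mol off its electronic barrier and expect to be within 1.2 kcal/mol, as for at least four in five counted steps. On this step the rule predicts 69.2 kcal/mol, the calculation finds 68.0 kcal/mol, 1.2 kcal/mol away, inside the margin; the margin is the greater distance from the median to an end of the range, so a step past the end nearer the median may still fall inside it.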